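`C[Si](C)(C)[C@@H:9]1[C:5](=O)[CH:7]=[C:2]1OC(F)(F)F>>C[Si](C)(C)/[CH:9]=[C:2](/OC(F)(F)F)[CH:7]=[C:5]=O`

`COC[C:2]1=[CH:7][C:5](=O)[C@H:9]1[Si](C)(C)C>>COC/[C:2]([CH:7]=[C:5]=O)=[CH:9]/[Si](C)(C)C`

One class holds both reactions shown: taken from left to right as drawn, either one is an electrocyclic ring opening of a cyclobutenone to a vinylketene.

In the trifluoromethoxy member and the methoxymethyl member alike, the left-hand side is a cyclobutenone with a trimethylsilyl group on the ring, and the right-hand side is an open-chain vinylketene with that silyl group at the end of its chain. Each reactant has a four-membered ring holding one carbonyl group and one carbon-carbon double bond. Going round the ring, C5 bears the carbonyl oxygen, C7 bears a hydrogen and is double-bonded to C2, and C9, with its hydrogen and the silyl group, links C2 to C5. On the right-hand side the ring is open: C5-C9 breaks, and C5 and C9 stand at the two ends of the chain C9, C2, C7, C5. C5-C7 rises to a double bond, which gives C5 two double bonds, one to C7 and one to its oxygen. C2-C9 rises to a double bond. C7-C2 drops to a single bond. The one group changed between the members stands on C2, an atom whose bonds change, on both sides of each reaction. In the trifluoromethoxy member it is tied to C2 through its oxygen; in the methoxymethyl member it is tied to C2 through its methylene carbon.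

Reaction energies are ranked with their signs, the more negative being the lower, and not ranked at 1.0 kcal/mol or less apart; for both members the reaction energy is taken between the reactant and the product, each at its lowest located minimum, right-hand side less left-hand side; the four numbers rest on the structures optimised at B3LYP-D3(BJ)/def2-SVP; only the level changes; the reaction energies stay electronic and in the gas phase.

The reaction energies at B3LYP-D3(BJ)/def2-SVP are -1.5 kcal/mol (the trifluoromethoxy member) and -3.9 kcal/mol (the methoxymethyl member): the methoxymethyl member is lower in reaction energy by 2.4 kcal/mol.

The trifluoromethoxy member's reaction energy at ωB97M-V/def2-TZVP amounts to 0.7 kcal/mol, the methoxymethyl member's to -2.5 kcal/mol; the two differ by 3.2 kcal/mol, with the methoxymethyl member the lower.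

The methoxymethyl member's reaction energy less the trifluoromethoxy member's equals the energy of an exchange on paper, in which the methoxymethyl member's reaction runs forwards and the trifluoromethoxy member's backwards.

Putting ωB97M-V/def2-TZVP in place of B3LYP-D3(BJ)/def2-SVP shifts the trifluoromethoxy member's reaction energy by +2.2 kcal/mol and the methoxymethyl member's by +1.4 kcal/mol; with its sign, the difference is -2.4 kcal/mol before and -3.2 kcal/mol after the change, 0.8 kcal/mol apart.

For this class the count runs over 350 pairs, which draw on 307 reactions: 0.8 kcal/mol is the median size of a difference's change, 2.2 kcal/mol that of a reaction energy's shift; in eight pairs out of ten the change is 1.4 kcal/mol or less; of 259 pairs with a lower member at B3LYP-D3(BJ)/def2-SVP, that member is still the lower at ωB97M-V/def2-TZVP in 214, the other one in none, and the call is too close in 45; this pair was itself counted.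

Given a further pair from this class, carry the difference at B3LYP-D3(BJ)/def2-SVP over unchanged; eight times out of ten the difference at ωB97M-V/def2-TZVP lies within 1.4 kcal/mol of that; of the 259 ranked pairs the ranking survives in 214; for a single reaction energy the median shift is 2.2 kcal/mol, two times the difference's 0.8 kcal/mol or more; the counts compare one setting with the other and give no verdict on either level.

In this pair the difference changes by 0.8 kcal/mol, within the rule's 1.4 kcal/mol; the ranking is the same both times: the methoxymethyl member lies lower at B3LYP-D3(BJ)/def2-SVP and at ωB97M-V/def2-TZVP.

How often such an estimate holds was counted on some computed cases of the class; for further cases it may hold less often.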